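Question: how high is the barrier of the step below, and how far does that number differ from level to level?

On the left of `C[B:3](C)[C@H:2]1[CH:1]=[CH:7][C:8](C(F)(F)F)=[CH:6]1>>C[B:3](C)[C@@H:1]1[CH:2]=[CH:6][C:8](C(F)(F)F)=[CH:7]1`, C2 of the five-membered carbon ring carries one hydrogen and the boron atom B3, which bears two methyl groups. C2 has C1 and C6 as its ring neighbours. C1 is double-bonded to C7, C6 is double-bonded to C8, and C8, joined to C7, carries the trifluoromethyl group. On the right, B3 stands on C1, and the trifluoromethyl group stands on C8 on both sides. B3-C1 forms and B3-C2 breaks. C2-C6 rises to a double bond, and C7-C8 rises to a double bond. C1-C7 drops to a single bond, and C8-C6 drops to a single bond.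

As drawn, from left to right, this step is a [1,5]-sigmatropic shift of a boryl group around a cyclopentadiene ring.

The two sides of this step are mirror images of one molecule, which a drawing without stereo marks does not show: the step is degenerate.

The saddle point and the minima on both sides were optimised at B3LYP-D3(BJ)/def2-SVP, and every other level in this answer is a single point on those geometries. Two things are open. How high does the saddle point stand above the reactant? What does each change of level do to that number, and in which direction?

The level is B3LYP-D3(BJ)/def2-SVP in the gas phase and the energies are given in electronic energy, unless something else is named; a barrier is counted from the reactant at its lowest located minimum.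

Four single-point levels are taken in turn: one keeps the functional and changes the basis set, one brings a second functional, and two share a third functional on two basis sets. With the basis set changed alone, going from B3LYP-D3(BJ)/def2-SVP to B3LYP-D3(BJ)/def2-TZVP//B3LYP-D3(BJ)/def2-SVP, in electronic energy in the gas phase, raises the barrier, counted from the reactant at its lowest located minimum, by 1.3 kcal/mol. With the second functional, going from B3LYP-D3(BJ)/def2-SVP to ωB97M-V/def2-TZVP//B3LYP-D3(BJ)/def2-SVP, in electronic energy in the gas phase, moves the barrier, counted from the reactant at its lowest located minimum, by 0.2 kcal/mol, which counts as about the same. With the third functional on one basis set, going from B3LYP-D3(BJ)/def2-SVP to ωB97X-D/6-311+G(d,p)//B3LYP-D3(BJ)/def2-SVP, in electronic energy in the gas phase, moves the barrier, counted from the reactant at its lowest located minimum, by 0.7 kcal/mol, which counts as about the same. On its other basis set, going from B3LYP-D3(BJ)/def2-SVP to ωB97X-D/def2-TZVP//B3LYP-D3(BJ)/def2-SVP, in electronic energy in the gas phase, moves the barrier, counted from the reactant at its lowest located minimum, by 0.5 kcal/mol, which counts as about the same.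

How high is the saddle point, then, at each level in the same sequence? The barrier in electronic energy above the reactant at its lowest located minimum in the gas phase, always with the saddle point and the minima on both sides as optimised at B3LYP-D3(BJ)/def2-SVP, comes to 3.9 kcal/mol at B3LYP-D3(BJ)/def2-SVP, 5.2 kcal/mol at B3LYP-D3(BJ)/def2-TZVP, 3.7 kcal/mol at ωB97M-V/def2-TZVP, 4.6 kcal/mol at ωB97X-D/6-311+G(d,p) and 4.4 kcal/mol at ωB97X-D/def2-TZVP.

Now the reaction energies, in the same sequence of levels. The step has a 0.0 kcal/mol reaction energy in electronic energy between the separate, relaxed molecules of the two sides at B3LYP-D3(BJ)/def2-SVP in the gas phase. Next come a 0.0 kcal/mol reaction energy in electronic energy between the separate, relaxed molecules of the two sides at B3LYP-D3(BJ)/def2-TZVP//B3LYP-D3(BJ)/def2-SVP in the gas phase and a 0.0 kcal/mol reaction energy in electronic energy between the separate, relaxed molecules of the two sides at ωB97M-V/def2-TZVP//B3LYP-D3(BJ)/def2-SVP in the gas phase. The remaining two are a 0.0 kcal/mol reaction energy in electronic energy between the separate, relaxed molecules of the two sides at ωB97X-D/6-311+G(d,p)//B3LYP-D3(BJ)/def2-SVP in the gas phase and a 0.0 kcal/mol reaction energy in electronic energy between the separate, relaxed molecules of the two sides at ωB97X-D/def2-TZVP//B3LYP-D3(BJ)/def2-SVP in the gas phase.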